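`C[N:8]=[N+:5]=[N-:9].C/[CH:6]=[CH:3]\[N+](=O)[O-]>>C[N:8]1[N:5]=[N:9][C@@H:6](C)[C@H:3]1[N+](=O)[O-]`

`COC[N:8]=[N+:5]=[N-:9].C/[CH:6]=[CH:3]\[N+](=O)[O-]>>COC[N:8]1[N:5]=[N:9][C@H:6](C)[C@@H:3]1[N+](=O)[O-]`

The two reactions drawn here belong to one class: read from left to right, each is a 1,3-dipolar cycloaddition of an azide to an alkene.

The single change between the two structures lies on N8 of the azide: the methyl member carries a methyl group there, and the methoxymethyl member carries a methoxymethyl group, in which a methylene carbon links N8 to an ether oxygen that bears a methyl group. N8 is one of the reacting atoms, so the changed group stands directly on an atom that gains a bond. Each azide is a chain of three nitrogen atoms, N8, N5 and N9, drawn with a formal positive charge on N5 and a formal negative charge on N9. The other molecule is the same in both members: an alkene in which C3 bears a nitro group and C6 a methyl group, the two substituents drawn cis across the C3-C6 double bond. In both reactions two bonds form, N8-C3 and N9-C6, and no link between atoms is severed. C3-C6 drops to a single bond, and so does N8-N5. Each product is a five-membered ring of N8, N5, N9, C6 and C3, with a double bond between N5 and N9, the nitro group on C3, the methyl group on C6 and the methyl or methoxymethyl group on N8.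

The zero of both barriers is the separated molecules; two barriers that lie 1.0 kcal/mol or less apart count as too close to call; the geometries come from the gas phase for both media; the kind of energy and the level stay the same throughout: electronic energy, at B3LYP-D3(BJ)/def2-SVP. In the gas phase the barrier is 11.6 kcal/mol for the methyl member and 13.3 kcal/mol for the methoxymethyl member; between the two lies a gap of 1.7 kcal/mol, the methyl member being the lower. The methyl member's barrier stands at 13.2 kcal/mol and the methoxymethyl member's at 14.4 kcal/mol in a conductor-like polarizable continuum model of toluene; the gap is 1.2 kcal/mol, and the lower barrier is the methyl member's. With the change of medium the methyl member's barrier moves by +1.6 kcal/mol and the methoxymethyl member's by +1.1 kcal/mol; with its sign, as the methoxymethyl member's barrier less the methyl member's, the gap reads +1.7 kcal/mol and then +1.2 kcal/mol: a move of 0.5 kcal/mol. Taking the counted pairs of the class together, 490 pairs of 505 reactions, a barrier's move has a median size of 0.8 kcal/mol, a gap's move one of 0.3 kcal/mol, and eight of ten gaps move by no more than 0.6 kcal/mol; where the gap is called in the gas phase, in 278 pairs, the order holds in the conductor-like model of toluene in 253, turns in none and is too close to call in 25; this pair is among those counted. Turning to a further pair of the class, take the gap in the gas phase as the estimate of the gap in the conductor-like model of toluene, usually to within 0.6 kcal/mol; a barrier by itself moves by 0.8 kcal/mol in the median, at least twice as far as a gap (0.3 kcal/mol); the 0.6 kcal/mol comes from the spread of the gaps' moves and says nothing of the error of the continuum model. Worked on this pair: a move of 0.5 kcal/mol, within the allowance of 0.6 kcal/mol; the order of the two holds, with the methyl member the lower in the gas phase as in the conductor-like model of toluene.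

How often such an estimate holds was counted on some computed cases of the class; for further cases it may hold less often.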